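`C[C:8](=[S:2])[O:7][c:4]1ccccc1-c1ccccc1Cl`

On the left, C8 carries a methyl group, a double bond to S2 and a single bond to O7, and O7 is bonded to C4 of a benzene ring. The ring atom next to C4 bears a second benzene ring, and that second ring has a chlorine on the carbon next to the link between the two rings. The reaction as drawn is `C[C:8](=[S:2])[O:7][c:4]1ccccc1-c1ccccc1Cl>>C[C:8]([S:2][c:4]1ccccc1-c1ccccc1Cl)=[O:7]`. As drawn, from left to right, this step is a 1,3 shift of an aryl group from oxygen to sulfur in O-aryl thiono compounds. In the same step, C4-S2 forms and C4-O7 breaks, while O7-C8 rises to a double bond and C8-S2 drops to a single bond. The aryl group thus ends on S2, and O7 stays on C8.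

How high is the saddle point between the two ends? Does its height stay put when the kind of energy changes, and when the level of theory changes? Any answer needs a convention. The setting, unless another is named: electronic energy, ωB97M-V/def2-TZVP//B3LYP-D3(BJ)/def2-SVP, the gas phase, with a barrier measured from the reactant at its lowest located minimum. The calculation finds a barrier of 43.6 kcal/mol above the reactant at its lowest located minimum, in electronic energy at ωB97M-V/def2-TZVP//B3LYP-D3(BJ)/def2-SVP in the gas phase for this step.

Now the kinds of energy, one at a time. Zero-point energy enters at the next rung, with a barrier of 41.9 kcal/mol above the reactant at its lowest located minimum, in electronic energy with zero-point energy at ωB97M-V/def2-TZVP//B3LYP-D3(BJ)/def2-SVP in the gas phase. Enthalpy comes next, with a barrier of 41.9 kcal/mol above the reactant at its lowest located minimum, in enthalpy at ωB97M-V/def2-TZVP//B3LYP-D3(BJ)/def2-SVP in the gas phase. The free energy of activation is the free energy of the saddle point minus that of the reactant, the quantity that enters the rate of the step. For this step the harmonic treatment yields a barrier of 42.1 kcal/mol above the reactant at its lowest located minimum, in free energy (harmonic, 1 atm) at ωB97M-V/def2-TZVP//B3LYP-D3(BJ)/def2-SVP in the gas phase. The treatment of the low modes after Grimme yields a barrier of 42.0 kcal/mol above the reactant at its lowest located minimum, in free energy (low modes after Grimme, 1 atm) at ωB97M-V/def2-TZVP//B3LYP-D3(BJ)/def2-SVP in the gas phase. With the other standard state, the harmonic treatment gives a barrier of 42.1 kcal/mol above the reactant at its lowest located minimum, in free energy (harmonic, 1 M) at ωB97M-V/def2-TZVP//B3LYP-D3(BJ)/def2-SVP in the gas phase. That standard state, with the low modes after Grimme, gives a barrier of 42.0 kcal/mol above the reactant at its lowest located minimum, in free energy (low modes after Grimme, 1 M) at ωB97M-V/def2-TZVP//B3LYP-D3(BJ)/def2-SVP in the gas phase.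

What happens when the geometries stay as they are and only the level of theory is exchanged? Keeping the structures of the saddle point and of the minima on both sides as B3LYP-D3(BJ)/def2-SVP gave them, the barrier in electronic energy above the reactant at its lowest located minimum in the gas phase is 41.7 kcal/mol at B3LYP-D3(BJ)/def2-SVP, 41.3 kcal/mol at B3LYP-D3(BJ)/6-31G(d), 39.6 kcal/mol at B3LYP-D3(BJ)/def2-TZVP, 43.6 kcal/mol at ωB97X-D/6-311+G(d,p) and 43.6 kcal/mol at ωB97M-V/def2-TZVP. Set against the geometry's own level, in electronic energy in the gas phase, the change from B3LYP-D3(BJ)/def2-SVP to B3LYP-D3(BJ)/6-31G(d)//B3LYP-D3(BJ)/def2-SVP moves the barrier, counted from the reactant at its lowest located minimum, by 0.4 kcal/mol: the two values count as about the same. In the second comparison, in electronic energy in the gas phase, the change from B3LYP-D3(BJ)/def2-SVP to B3LYP-D3(BJ)/def2-TZVP//B3LYP-D3(BJ)/def2-SVP lowers the barrier, counted from the reactant at its lowest located minimum, by 2.1 kcal/mol. In the third, in electronic energy in the gas phase, the change from B3LYP-D3(BJ)/def2-SVP to ωB97X-D/6-311+G(d,p)//B3LYP-D3(BJ)/def2-SVP raises the barrier, counted from the reactant at its lowest located minimum, by 1.9 kcal/mol.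

Where does the step lead? The step has a reaction energy that comes to -10.8 kcal/mol between the minima at the two ends of the path, in electronic energy at B3LYP-D3(BJ)/def2-SVP in the gas phase. The path shows a reaction energy that comes to -12.6 kcal/mol between the minima at the two ends of the path, in electronic energy at ωB97M-V/def2-TZVP//B3LYP-D3(BJ)/def2-SVP in the gas phase.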